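`COC(=O)[C:2]1=[CH:6][C@@H:9]2C[C@H](c3ccco3)[C@H:7]1[O:8][C:1]2=O`

I start with what is drawn. C2 carries the ester group and is double-bonded to C6. C6 is joined to the bridgehead C9. C7 is the other bridgehead. It carries O8 and is joined to C2, and its remaining ring neighbour bears a furan ring. The lactone bridge runs from C9 through the carbonyl carbon C1 to O8 and on to C7. The carbon ring has six members.

I write the step down: `COC(=O)[C:2]1=[CH:6][C@@H:9]2C[C@H](c3ccco3)[C@H:7]1[O:8][C:1]2=O>>COC(=O)[C:2]1=[CH:7][C@@H](c2ccco2)C[CH:9]=[CH:6]1.O=[C:1]=[O:8]`. The step drawn here, read from left to right, is a retro-Diels-Alder loss of carbon dioxide from the bicyclic adduct of a 2-pyrone and an alkene.

Two bonds break, C7-O8 and C9-C1. O8-C1 rises to a double bond in carbon dioxide. C2-C7 and C9-C6 rise to double bonds, and C6-C2 drops to a single bond. That settles the bookkeeping.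

Now I turn to what a forecaster would make of these structures. The forecaster reasoned that C7-O8 was the weaker of the two breaking bonds. Stretching it should put partial positive character on allylic C7. The oxygen on C1 should become a carboxylate-like end. The forecaster thought C9-C1 had no such help. So C7-O8 should loosen ahead of C9-C1. Both scissions should still belong to one continuous stage with a single transition state. The forecaster reasoned that carbon dioxide and a conjugated diene would give a strong driving force, so the transition state should sit roughly midway. It also guessed a figure for the barrier.

I fix the ground rules before I go on. The level is B3LYP-D3(BJ)/def2-SVP in the gas phase and the energies are given in electronic energy, unless something else is named; a barrier is counted from the minimum at the reactant end of the path. The bond orders are of Wiberg's kind, in the IAO basis.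

I put my eye on C7-O8 and C9-C1: at 51% of the stretch of the path in which the bonds change the electronic energy at B3LYP-D3(BJ)/def2-SVP in the gas phase is 33.4 kcal/mol above the minimum at the reactant end of the path, with C9-C1 at 1.81 Å (bond order 0.57), C7-O8 at 2.15 Å (0.29).

Where does the transition state lie? The transition state comes at 52% of the stretch of the path in which the bonds change. Concerning placement, the blind forecast that the transition state would be central holds: the two breaking bonds have made 56% of their change in bond order at the transition state, on average: by that measure (under 40% early, over 60% late) it is central; where it lies on the way, in per cent of the stretch, is another measure.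

Do the two bonds change together or one after the other? The blind forecast that C7-O8 would change before C9-C1 along the path holds: along the path C7-O8 changes before C9-C1. I want each bond's midpoint as well. C7-O8 is half changed at 39% of the stretch of the path in which the bonds change, and C9-C1 is half changed at 58% of that stretch.

How many stages do I see? The blind forecast that the path would run in one stage holds: along the path the bonds change in one stage.

How high is the barrier? I find a barrier of 40.2 kcal/mol in electronic energy above the minimum at the reactant end of the path at ωB97M-V/def2-TZVP//B3LYP-D3(BJ)/def2-SVP in the gas phase. Beside it stands a barrier of 33.5 kcal/mol in electronic energy above the minimum at the reactant end of the path at B3LYP-D3(BJ)/def2-SVP in the gas phase. The blind forecast of 33.0 kcal/mol for the barrier in electronic energy above the minimum at the reactant end of the path at B3LYP-D3(BJ)/def2-SVP in the gas phase was 0.5 kcal/mol too low, which counts as a hit.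

I return to C9-C1 and C7-O8: at 77% of the stretch of the path in which the bonds change the electronic energy at B3LYP-D3(BJ)/def2-SVP in the gas phase is 24.8 kcal/mol above the minimum at the reactant end of the path, with C9-C1 at 2.14 Å (bond order 0.21), C7-O8 at 2.33 Å (0.07). The point at 77% of that stretch is not the path's end: its energy stands 30.9 kcal/mol above the minimum at the product end of the path. The calculation gives a -6.1 kcal/mol reaction energy in electronic energy between the minima at the two ends of the path at B3LYP-D3(BJ)/def2-SVP in the gas phase.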